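The discussion starts from the drawn reaction, `N#CC[N:1]=[N+:3]=[N-:4].COC(=O)C1=CC(=O)[CH:2]=[CH:8]C1=O>>COC(=O)C1=CC(=O)[C@H:2]2[N:1](CC#N)[N:3]=[N:4][C@H:8]2C1=O`. On the left stands an azide: a chain of three nitrogens, N1, N3 and N4, with a cyanomethyl group on N1, so the methylene carbon of that group sits next to a reacting nitrogen and the cyano group lies one atom beyond it. N4 is the terminal nitrogen and carries no substituent, and N3 stands between the two. On the right stands a six-membered carbon ring with two ring carbonyl groups. C2 and C8 are joined by a ring double bond, and each carries one hydrogen. C2 is bonded to one ring carbonyl carbon and C8 to the other, so each reacting carbon has a carbonyl group next to it. The methyl ester group sits on the ring carbon bonded to the carbonyl carbon next to C8. That ring carbon carries the second carbon-carbon double bond of the ring, which leads to a ring carbon bearing hydrogen, and this one is bonded to the carbonyl carbon next to C2. C2 and C8 are thus alike in their direct neighbours and differ in where the ester group stands.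

As drawn, from left to right, this step is a 1,3-dipolar cycloaddition of an azide to an alkene.

The drawing fixes which bonds are at stake. N1-C2 forms and N4-C8 forms, while N1-N3 drops to a single bond and C2-C8 drops to a single bond. The drawn product holds a five-membered ring fused to the six-membered one, with the cyanomethyl group on the nitrogen bonded to C2. What the drawing leaves open is the height of the path, the place of the transition state and the way the two new bonds share the change.

Here the level is B3LYP-D3(BJ)/def2-SVP in the gas phase, energies are told in electronic energy and a barrier is measured from the complex of the two partners, save where something else is named. Bond orders are Wiberg bond orders in the IAO basis and charges are IAO charges. The atoms to watch are N1 and C2, and N4 and C8. 3% into the stretch of the path in which the bonds change, the electronic energy at B3LYP-D3(BJ)/def2-SVP in the gas phase stands at 7.0 kcal/mol above the complex of the two partners; N1-C2 is 2.52 Å long (bond order 0.06), N4-C8 is 2.63 Å long (0.05).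

For forming N1-C2 and N4-C8 the calculation gives a 17.5 kcal/mol barrier at B3LYP-D3(BJ)/def2-SVP in the gas phase, in electronic energy, above the complex of the two partners; the same saddle point carries a 20.7 kcal/mol barrier at ωB97M-V/def2-TZVP//B3LYP-D3(BJ)/def2-SVP in the gas phase, in electronic energy, above the complex of the two partners. Where does the transition state lie? 50% of the stretch of the path in which the bonds change lies before the transition state. Judged by how far the bond changes have come, the transition state is early.

Do N1-C2 and N4-C8 change together or one after the other? Along the path N1-C2 and N4-C8 change together. Along the path the bonds change in one stage.

The bonds to watch remain N1-C2 and N4-C8. 75% into the stretch of the path in which the bonds change, the electronic energy at B3LYP-D3(BJ)/def2-SVP in the gas phase stands at 9.8 kcal/mol above the complex of the two partners; N1-C2 is 1.79 Å long (bond order 0.69), N4-C8 is 1.86 Å long (0.68). The point at 75% of that stretch is not the path's end: its energy stands 21.2 kcal/mol above the minimum at the product end of the path. The calculation gives a -11.4 kcal/mol reaction energy at B3LYP-D3(BJ)/def2-SVP in the gas phase, in electronic energy, between the minima at the two ends of the path.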